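I start with the drawing: `CO[C@@H:1]1[CH:3]=[C:7](Cc2ccccc2)[C:9]1=O>>CO/[CH:1]=[CH:3]\[C:7](Cc1ccccc1)=[C:9]=O`. The reactant is a four-membered ring. C1 carries the methoxy group and one hydrogen. C1 is bonded to C3 and to the carbonyl carbon C9. C3 carries one hydrogen and shares the ring double bond with C7. C7 carries the benzyl group and is bonded to C9.

Now I compare the right side with the left. The ring is gone. The methoxy group stays on C1 and the benzyl group stays on C7. C9-C1 breaks. C3-C1 rises to a double bond. C7-C3 drops to a single bond. C9-C7 rises to a double bond.

The step drawn here, read from left to right, is an electrocyclic ring opening of a cyclobutenone to a vinylketene.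

I have four questions. How high is the saddle point? From which starting point do I count it? What happens to the number when I change the level? Where does the step end in energy?

I need a convention for the count. Unless something else is named, an energy here is an electronic energy at ωB97M-V/def2-TZVP on geometries from B3LYP-D3(BJ)/def2-SVP in the gas phase, and a barrier is counted from the reactant at its lowest located minimum. For this ring opening, I take a 37.9 kcal/mol barrier in electronic energy above the reactant at its lowest located minimum at ωB97M-V/def2-TZVP//B3LYP-D3(BJ)/def2-SVP in the gas phase.

Now the starting point. One molecule goes in, so I have one reactant to count from. The path also has a minimum at its reactant end, and that is a starting point of its own. Counted from there, the calculation has a 37.5 kcal/mol barrier in electronic energy above the minimum at the reactant end of the path at ωB97M-V/def2-TZVP//B3LYP-D3(BJ)/def2-SVP in the gas phase.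

Now I change the level. With the saddle point and the minima on both sides kept as optimised at B3LYP-D3(BJ)/def2-SVP, the barrier in electronic energy above the reactant at its lowest located minimum in the gas phase comes to 32.6 kcal/mol at B3LYP-D3(BJ)/def2-SVP, 32.1 kcal/mol at B3LYP-D3(BJ)/def2-TZVP, 38.1 kcal/mol at ωB97X-D/def2-SVP and 37.9 kcal/mol at ωB97M-V/def2-TZVP.

I measure each change against the level of the geometries. To begin with, in electronic energy in the gas phase, the change from B3LYP-D3(BJ)/def2-SVP to B3LYP-D3(BJ)/def2-TZVP//B3LYP-D3(BJ)/def2-SVP moves the barrier, counted from the reactant at its lowest located minimum, by 0.5 kcal/mol, which counts as about the same. Then, in electronic energy in the gas phase, the change from B3LYP-D3(BJ)/def2-SVP to ωB97X-D/def2-SVP//B3LYP-D3(BJ)/def2-SVP raises the barrier, counted from the reactant at its lowest located minimum, by 5.5 kcal/mol.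

That leaves the open chain at the end of the path.

The step has a -2.4 kcal/mol reaction energy in electronic energy between the minima at the two ends of the path at B3LYP-D3(BJ)/def2-SVP in the gas phase.

The ring opening shows a 0.9 kcal/mol reaction energy in electronic energy between the minima at the two ends of the path at ωB97M-V/def2-TZVP//B3LYP-D3(BJ)/def2-SVP in the gas phase.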